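`CC(C)/[CH:1]=[S+:6]/[O-:4].c1csc([CH:8]=[CH2:3])c1>>CC(C)[C@H:1]1[S:6][O:4][C@@H:8](c2cccs2)[CH2:3]1`

`CC(C)/[CH:1]=[S+:6]/[O-:4].c1coc([CH:8]=[CH2:3])c1>>CC(C)[C@@H:1]1[S:6][O:4][C@H:8](c2ccco2)[CH2:3]1`

Taken from left to right as drawn, the one reaction is a 1,3-dipolar cycloaddition of a sulfine (a thiocarbonyl oxide) to an alkene and so is the other.

Note to self, the one change: the 2-thienyl member has a 2-thienyl group on C8, the 2-furyl member a 2-furyl group, and the ring sulfur of the one is a ring oxygen in the other. The left-hand side of each member holds two molecules. One is the sulfine: C1 carries an isopropyl group and a hydrogen and is double-bonded to S6, with a positive charge drawn on S6 and a negative charge on O4. The other is an alkene: C3 is its methylene end, double-bonded to C8, and C8 bears the ring group. The right-hand side of each member is one molecule, with a ring of five atoms running C1, S6, O4, C8, C3 and back to C1, and no formal charge on S6 or O4. Two bonds are new there, C1-C3 and O4-C8. No link between two atoms is gone: C1-S6 drops to a single bond, and so does C3-C8. The changed group stands on C8 on both sides, directly on an atom whose bonds change. Its ring heteroatom is further off, with one ring carbon between it and C8.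

Both reaction energies are defined alike: the difference between the separate, relaxed molecules of the two sides, with the left-hand side subtracted; reactants and products keep the structures optimised at B3LYP-D3(BJ)/def2-SVP, where their harmonic frequencies are computed as well; a difference of 1.0 kcal/mol or less is too close to call; above that, the lower reaction energy is the more negative or less positive one; the four reaction energies are computed at B3LYP-D3(BJ)/def2-SVP for the gas phase; the zero-point-corrected energy of a molecule is its electronic energy together with what its harmonic vibrations hold at absolute zero.

For the reaction energy in electronic energy the calculation returns -41.5 kcal/mol for the 2-thienyl member and -39.5 kcal/mol for the 2-furyl member; the difference comes to 2.0 kcal/mol, and the lower value belongs to the 2-thienyl member.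

The 2-thienyl member's reaction energy in the zero-point-corrected energy amounts to -37.0 kcal/mol, the 2-furyl member's to -35.1 kcal/mol, so that the 2-thienyl member lies 1.9 kcal/mol lower.

The 2-furyl member's reaction energy less the 2-thienyl member's equals the energy of an exchange on paper, in which the 2-furyl member's reaction runs forwards and the 2-thienyl member's backwards.

From electronic energy to the zero-point-corrected energy, +4.5 kcal/mol is the shift of the 2-thienyl member's reaction energy and +4.4 kcal/mol that of the 2-furyl member's: the difference goes from +2.0 kcal/mol to +1.9 kcal/mol, a change of 0.1 kcal/mol.

The count for this class covers 480 pairs built from 376 reactions: by size, reaction energies shift by 4.8 kcal/mol in the median and differences change by 0.2 kcal/mol; eight in ten differences change by no more than 0.4 kcal/mol; of 374 pairs with a lower member in electronic energy, that member is still the lower in the zero-point-corrected energy in 360, the other one in none, and the call is too close in 14; this pair is part of that count.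

On a further pair from this class, take the difference as it stands in electronic energy and use that value in the zero-point-corrected energy: eight pairs out of ten stay within 0.4 kcal/mol; the lower member stays the lower in 360 of 374 pairs that can be ranked; for a single reaction energy the median shift is 4.8 kcal/mol, two times the difference's 0.2 kcal/mol or more; whether the harmonic treatment is right in itself, these counts do not say.

Carried over unchanged, this pair's difference would be off by 0.1 kcal/mol, within the 0.4 kcal/mol allowed; in electronic energy as in the zero-point-corrected energy, the lower reaction energy belongs to the 2-thienyl member.

How often such an estimate holds was counted on some computed cases of the class; for further cases it may hold less often.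

Oxidised sulfur needs a larger basis than def2-SVP. The electronic reaction energies are better taken from ωB97M-V/def2-TZVP, which on the same geometries gives -34.7 kcal/mol for the 2-thienyl member and -32.8 kcal/mol for the 2-furyl member.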